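`CC(C)/[CH:6]=[CH:10]\C.C[C:3](=[O:5])[O:1][OH:2]>>CC(C)[C@@H:6]1[C@H:10](C)[O:2]1.C[C:3]([OH:5])=[O:1]`

`C[Si](C)(C)/[CH:6]=[CH:10]\C.C[C:3](=[O:5])[O:1][OH:2]>>C[Si](C)(C)[C@H:6]1[C@@H:10](C)[O:2]1.C[C:3]([OH:5])=[O:1]`

The pair shown is made of two reactions of a single class: from left to right as drawn, an epoxidation of an alkene by a peracid (the Prilezhaev reaction) each time.

Both reactions take the same peracid on the left-hand side, and in both it meets an alkene with a double bond between C6 and C10 and a methyl group on C10. On the right-hand side of each stand an epoxide and acetic acid. In the isopropyl member the alkene bears an isopropyl group on C6; in the trimethylsilyl member it bears a trimethylsilyl group on C6, joined through silicon. The bonds that change are the same in both reactions. New on the right-hand side are C10-O2 and C6-O2, which close the ring on the alkene carbons, and H2-O5, which puts the hydrogen on the former carbonyl oxygen. Gone are O2-O1 and O2-H2. C10-C6 drops to a single bond, C3-O5 drops to a single bond, and O1-C3 rises to a double bond. The epoxide ring has three atoms. Here they are C6, C10 and O2. The changed group is the one difference between the members. On the left-hand side it sits directly on C6, an atom whose bonds change, and on the right-hand side it sits on that same atom, now a ring carbon next to O2 and C10.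

Reaction energies are ranked with their signs, the more negative being the lower, and not ranked at 1.0 kcal/mol or less apart; for both members the reaction energy is taken between the separate, relaxed molecules of the two sides, right-hand side less left-hand side; neither the kind of energy nor the medium changes: each number is an electronic reaction energy in the gas phase; structures are not part of the comparison: reactants and products are those optimised at B3LYP-D3(BJ)/def2-SVP for both levels.

At B3LYP-D3(BJ)/def2-SVP the isopropyl member shows a reaction energy of -51.0 kcal/mol, the trimethylsilyl member one of -46.4 kcal/mol; the difference comes to 4.6 kcal/mol, and the lower value belongs to the isopropyl member.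

The isopropyl member's reaction energy at ωB97M-V/def2-TZVP amounts to -53.0 kcal/mol, the trimethylsilyl member's to -48.2 kcal/mol; the two differ by 4.8 kcal/mol, with the isopropyl member the lower.

The trimethylsilyl member's reaction energy less the isopropyl member's equals the energy of an exchange on paper, in which the trimethylsilyl member's reaction runs forwards and the isopropyl member's backwards.

As the level changes, the isopropyl member's reaction energy shifts by -2.0 kcal/mol, the trimethylsilyl member's by -1.8 kcal/mol: the difference goes from +4.6 kcal/mol to +4.8 kcal/mol, a change of 0.2 kcal/mol.

From 412 reactions of this class 570 pairs were formed and counted: this change of level shifts a reaction energy by 1.8 kcal/mol and the difference within a pair by 0.2 kcal/mol, median sizes; in eight pairs out of ten the difference changes by at most 0.5 kcal/mol; for the 314 pairs that can be ranked at B3LYP-D3(BJ)/def2-SVP, the ranking at ωB97M-V/def2-TZVP is the same in 289, reversed in none and too close to call in 25; this pair was itself counted.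

If the pair is a new one of this class, the difference at B3LYP-D3(BJ)/def2-SVP serves as the estimate at ωB97M-V/def2-TZVP, to within 0.5 kcal/mol eight times out of ten; in 289 of the 314 ranked pairs the lower member stays the same; the 0.2 kcal/mol of a difference compares with 1.8 kcal/mol for a reaction energy on its own: at least double; the 0.5 kcal/mol reflects how the differences scatter, not how accurate either level is.

The rule, applied to this pair, misses by 0.2 kcal/mol, within the 0.5 kcal/mol allowed; at B3LYP-D3(BJ)/def2-SVP as at ωB97M-V/def2-TZVP, the lower reaction energy belongs to the isopropyl member.

How often such an estimate holds was counted on some computed cases of the class; for further cases it may hold less often.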